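Two acetyl groups flank one imine carbon in `[H]/N=[C:1](/O[C:4](C)=[O:5])[C:7](C)=O>>[H]/N=[C:1]1/O[C:4]1(C)[O:5][C:7](C)=O`. The steps of one class all share one pattern of changing bonds between the same elements; in this step a carbon-carbon bond forms, a carbon-oxygen bond forms, a carbon-carbon bond breaks and a carbon-oxygen double bond becomes a single bond; the members are steps that start from one molecule, taken from two public data sets and computed anew. The class takes in which changing bonds share an atom and leaves out all else in a structure; in size the members go up to 10 non-hydrogen atoms.

What does the reactant carry at its reacting atoms? C1 is the imine carbon: a double bond joins it to a nitrogen that bears one hydrogen, a single bond joins it to an oxygen, and another single bond joins it to C7. C7 is a ketone carbon with a methyl group and a carbonyl oxygen. The oxygen on C1 is also bonded to C4, the carbon of the second acetyl group, and C4 bears a methyl group and the double bond to O5.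

Which bonds change? C1-C7 breaks. C1-C4 forms, C7-O5 forms, and C4-O5 drops to a single bond. At the saddle point the reacting atoms C1, C4, O5 and C7 form a ring of four atoms.

What is new in the product? `[H]/N=[C:1]1/O[C:4]1(C)[O:5][C:7](C)=O` holds a ring of three atoms: C1, C4 and the oxygen between them. C1 now bears C4 in place of C7. C4 now bears O5 by a single bond, and O5 carries the acetyl group of C7.

Both barriers are electronic energies in the gas phase, counted from the minimum at the reactant end of the path, on geometries from B3LYP-D3(BJ)/def2-SVP. 84.2 kcal/mol at B3LYP/def2-SVP, 83.4 kcal/mol at B3LYP-D3(BJ)/def2-SVP: this step's barrier moves by -0.8 kcal/mol between the two. Among the 119 steps of its class computed alike the median move is -0.1 kcal/mol; between -1.0 kcal/mol and +0.4 kcal/mol lie eight of ten: this step lies inside that span. A small median move, -0.1 kcal/mol: the allowance is what to mind; for a next step of this class computed alike, add the class's median to its barrier at B3LYP/def2-SVP and allow 0.9 kcal/mol either way for the barrier at B3LYP-D3(BJ)/def2-SVP: it held in eight of ten or more of these steps. Left as it stands, this step's 84.2 kcal/mol at B3LYP/def2-SVP lies 0.8 kcal/mol from its barrier at B3LYP-D3(BJ)/def2-SVP; with the median added the sum reads 84.1 kcal/mol and misses by 0.7 kcal/mol: within the allowance. This step is one of the 119 steps counted.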